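Start with the groups, straight from the drawing: `COC(=O)C[NH2+:7][BH3-:9].CC(C)[CH:1]=[O:2]>>COC(=O)C[NH:7][BH2:9].CC(C)[CH2:1][OH:2]`. On the left stands `[BH3-:9][NH2+:7]CC(=O)OC`, and its middle is a nitrogen-boron pair. N7 carries H7, a second hydrogen, B9 and a methylene carbon, and that methylene carbon is joined to the methyl ester group. So the ester carbon sits two bonds from N7. B9 carries H9, two further hydrogens and N7. As drawn, N7 bears a formal plus charge and B9 a formal minus charge. The other molecule is `CC(C)[CH:1]=[O:2]`: C1 is the aldehyde carbon, with one hydrogen and an isopropyl group on it, and it is double-bonded to O2.

Now the right side of the arrow. In `[BH2:9][NH:7]CC(=O)OC`, N7 keeps one hydrogen, B9 keeps two, and neither atom bears a formal charge. The partner has become the alcohol `CC(C)[CH2:1][OH:2]`, where C1 holds the former H9 as well as its original hydrogen, and O2 holds the former H7. Reading one side against the other, H7 leaves N7 and goes to O2, while H9 leaves B9 and goes to C1. That is two hydrogens handed from one molecule to the other in the same step, one from nitrogen and one from boron, one to each end of the carbon-oxygen double bond. B9-N7 is drawn as a single bond on both sides. The ester group and the isopropyl group are drawn unchanged throughout.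

How high is the barrier of this step? Each number in a solvent rests on single points at the gas-phase geometries, in electronic energy at B3LYP-D3(BJ)/def2-SVP, and is set against the gas phase; the barrier is counted from the complex of the two partners; up to 0.5 kcal/mol counts as about the same. The saddle point in question is the one where H7 and H9 pass to O2 and C1. The calculation gives a barrier of 11.5 kcal/mol in the gas phase for this transfer. In acetonitrile the conductor-like model raises the barrier by 2.9 kcal/mol and SMD raises it by 4.2 kcal/mol. In toluene the conductor-like model raises the barrier by 1.6 kcal/mol and SMD raises it by 1.8 kcal/mol. Of the two solvents in the conductor-like model, acetonitrile gives the higher barrier, by 1.3 kcal/mol. By charge is meant the IAO charge. The named atoms are the aldehyde carbon C1, its oxygen O2, the nitrogen N7, the boron B9 and the two travelling hydrogens H7 and H9; H7-N7 and B9-H9 break, H7-O2 and H9-C1 form, and C1-O2 drops to a single bond. Signs aside, the named atoms bear about as much charge at the transition state as at the reactant end of the path. In every 100 steps computed alike whose named atoms bear about as much charge, signs aside, at the transition state, acetonitrile in the conductor-like model lowers the barrier in 48, raises it in 17 and leaves it about the same in 35: this step belongs to the 17 with the higher barrier; in SMD acetonitrile raises this step's barrier.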